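What exactly changes, atom by atom, when these two molecules meet?

Let us go slowly and take the drawing as it stands: `[CH2:9]=[NH+:2][CH2-:3].COC[C:5](C)=[CH2:4]>>COC[C@:5]1(C)[CH2:3][NH:2][CH2:9][CH2:4]1`. As drawn, from left to right, this step is a 1,3-dipolar cycloaddition of an azomethine ylide to an alkene.

Start with what sits on the reacting atoms. In the ylide, C9 and C3 are methylene ends joined through N2. N2 bears one hydrogen and the formal plus charge, C3 bears the formal minus charge, and C9 is double-bonded to N2. In the alkene, C4 is a bare methylene end, while C5 carries a methyl group and a methoxymethyl group.

On the other side stands one neutral molecule, a saturated ring of five atoms running N2, C3, C5, C4, C9. Two bonds are new: C9-C4 forms, and C3-C5 forms. Nothing drawn as a bond is gone outright: C9-N2 drops to a single bond, and C4-C5 drops to a single bond. The formal charges on N2 and C3 are gone from the drawing. C5 bears four different carbon groups and is drawn with one definite configuration.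

Only the level of the energy changes: the geometries are those of B3LYP-D3(BJ)/def2-SVP; the comparison is of electronic energies in the gas phase; by reaction energy is meant the difference between the separate, relaxed molecules of the two sides. From B3LYP-D3(BJ)/def2-SVP to ωB97M-V/def2-TZVP this step's reaction energy goes from -66.9 kcal/mol to -73.4 kcal/mol: a shift of -6.5 kcal/mol. Over 449 counted steps of this class, the median shift is -6.9 kcal/mol and eight of ten fall between -8.5 kcal/mol and -5.0 kcal/mol; this step is among those counted and lies inside that span. On a further step of the class, the reaction energy at ωB97M-V/def2-TZVP is estimated as the one at B3LYP-D3(BJ)/def2-SVP less 6.9 kcal/mol, allowing 1.9 kcal/mol (how far the span above reaches from its median); such a margin covers the move from one level to the other and says nothing of the error left at the second. Worked on this step, -66.9 kcal/mol less 6.9 kcal/mol makes -73.8 kcal/mol; the calculation at ωB97M-V/def2-TZVP has -73.4 kcal/mol, 0.4 kcal/mol away, inside the margin.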